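Start with the structures, and look at what hangs on the reacting atoms: `CO[C:2]1=[N:3][C@H:9](OC(C)(C)C)[CH2:7]1>>CO[C:2](/[N:3]=[CH:9]/OC(C)(C)C)=[CH2:7]`. What sits on C2? A methoxy group, on both sides of the arrow. What sits on C9? A tert-butoxy group, joined through its oxygen, and one hydrogen, again on both sides. C7 carries two hydrogens and no other group, and N3 carries no substituent at all. So you have two oxygen groups in this molecule, one on C2 and one on C9, and these two carbons stand opposite each other, with C7 and N3 as the other two corners.

Now take the reactant as a whole, `CO[C:2]1=[N:3][C@H:9](OC(C)(C)C)[CH2:7]1`. It is a ring of four atoms with one double bond in it. Walk round it with me: C2 is double-bonded to N3, N3 is singly bonded to C9, C9 is singly bonded to C7, and C7 is singly bonded back to C2. C9 is drawn as a stereocentre. And the product, `C=C(/N=C/OC(C)(C)C)OC`? That is an open chain.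

As drawn, from left to right, this step is a four-electron ring opening of a 1-azetine.

What has to change to get from left to right? You can read it off the two drawings, bond by bond. C7-C9 breaks, and that is the one bond lost outright. No new bond forms between atoms that were apart. C7-C2 rises to a double bond. N3-C9 rises to a double bond. C2-N3 drops to a single bond. As drawn, the bonds to the oxygen of each group stay in place, and no hydrogen moves.

What do you hold at the end? Read the chain from its methylene end. C7 is now a terminal methylene carbon, double-bonded to C2. C2 still bears the methoxy group and is singly bonded to N3. N3 is double-bonded to C9, and C9 still bears the tert-butoxy group and its one hydrogen. C9 is no stereocentre in the product. In the reactant the methoxy group already stands on a doubly bonded carbon, and the tert-butoxy group on a singly bonded one; in the product, each of the two stands on a doubly bonded carbon.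

Energies are electronic, at B3LYP-D3(BJ)/def2-SVP in the gas phase, counted from the minimum at the reactant end of the path; how far a bond has come means the share made of its change in Wiberg bond order between the path's two ends. 20.2 kcal/mol up to the saddle point, -10.5 kcal/mol from end to end of the path. At the saddle point C7-C9 measures 2.10 Å (bond order 0.52). 47%: so far the breaking bond has come at the saddle point; over 284 steps of the class, computed alike, the median is 46%, and the middle eight tenths run from 44% to 50%: this step lies inside that span. Up to a reaction energy of -6.2 kcal/mol, their median, these steps make up the more downhill half, with saddle points at a median of 45%; the other half at 47%: in this class the bonds have come less far at the saddle points of the more downhill steps; this step is of the more downhill half. Taken class by class, 87 classes computed alike: the classes' saddle points lie at a median of 27% in the third with the most downhill median reaction energies (-107.9 kcal/mol to -31.5 kcal/mol), 39% in the middle third, 51% in the third at the uphill end (-9.5 kcal/mol to +39.7 kcal/mol); this step's class, at -6.2 kcal/mol, belongs to the last third; for related steps textbooks know this direction, the more downhill the earlier the saddle point, as the Hammond postulate. A next step of this step's class has 4 points to allow for around the class's median: eight of ten or more of its steps keep within that; less far the more downhill that next step is.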